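The reactant side is one molecule, drawn in `CO[C:3]([O:2][C@H:4](C)[CH:1]=[CH2:7])=[CH2:5]>>CO[C:3](=[O:2])[CH2:5][CH2:7]/[CH:1]=[CH:4]/C`. A methoxy group and an ether oxygen sit on the same carbon of a terminal double bond, and the ether oxygen carries a secondary carbon with a methyl group and a vinyl group. In the product a methyl ester is joined through two methylene groups to an internal double bond. C5-C7 forms and O2-C4 breaks, and the reacting atoms make a ring of six atoms in a boat shape.

In the order reactant end of the path, transition state, product end, the bonds that change have these Wiberg orders (IAO basis, at B3LYP-D3(BJ)/def2-SVP): C5-C7 0.00, 0.22, 0.99; O2-C4 0.91, 0.44, 0.00; C3-O2 1.05, 1.31, 1.78; C4-C1 1.00, 1.29, 1.92; C5-C3 1.74, 1.51, 0.97; C1-C7 1.97, 1.64, 1.03.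

O2-C4 is the bond from the ether oxygen to the carbon that bears the methyl group, and C5-C7 joins the two terminal methylene carbons. In the calculation, at the transition state O2-C4, which breaks, has gone through 51% of its change in bond order, the most among the bonds that form or break, and C5-C7, which forms, through 22%, the least.

The synchronicity at the transition state is 0.59: it is counted only over the bonds that form or break (C5-C7 and O2-C4), not over those that only change their order, and 1 would mean that all of them have gone through the same share of their change in bond order.

The IAO charges on the labelled atoms, at B3LYP-D3(BJ)/def2-SVP, in e, again at the reactant end of the path, the transition state and the product end: C5 -0.46, -0.39, -0.28; C3 0.39, 0.43, 0.52; O2 -0.35, -0.46, -0.46; C4 0.11, 0.05, -0.12; C1 -0.13, -0.19, -0.15; C7 -0.29, -0.22, -0.23.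

O2 is the ether oxygen of the reactant and the carbonyl oxygen of the ester in the product, with the methoxy-bearing carbon C3 next to it on both sides. The computed charges show that among the labelled atoms O2 has become more negative by 0.11 e on the way to the transition state, more than any other.

By the transition state about half of the shift in charge on the labelled atoms has taken place.

Added up over the changing bonds that end at one atom, the Wiberg orders at the reactant end of the path, at the transition state and at the product end come to: O2 (O2-C4 and C3-O2): 1.96, 1.75, 1.78, at the transition state neither lowest nor highest by as much as 0.10.

For the passage of the six reacting atoms through the boat-shaped ring, the calculation finds a barrier of 25.4 kcal/mol in electronic energy above the reactant at its lowest located minimum at ωB97M-V/def2-TZVP//B3LYP-D3(BJ)/def2-SVP in the gas phase.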